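For the reaction `Fc1ccccc1[C@@H:6]1[CH:4]=[CH:5][CH2:7]1>>Fc1ccccc1/[CH:6]=[CH:4]/[CH:5]=[CH2:7]`, which bonds change, and how high is the barrier?

One bond has to be broken, C6-C7, and no bond has to be made between atoms that are not yet joined. The remaining changes are changes of bond order along the chain that is left: C6-C4 rises to a double bond, C5-C7 rises to a double bond, and C4-C5 drops to a single bond.

In the reactant as drawn, C6, C4, C5 and C7 make up a four-membered ring. C6 carries one hydrogen and the aryl group, C4 and C5 each carry one hydrogen and share the double bond, and C7 is a methylene carbon joined to C5 and C6. The aryl group is a benzene ring with fluorine on the carbon next to the one attached to C6.

Breaking C6-C7 opens the ring, so the four carbons become an open chain running C6, C4, C5, C7. Atom by atom, the bookkeeping is short. C6 gives up its bond to C7 and takes a second bond to C4. C7 gives up its bond to C6 and takes a second bond to C5. C4 and C5 stay joined, now by a single bond. Every hydrogen stays on its carbon, and no bond of the aryl group stands among those that change.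

The product as drawn is a diene, with C7 as its methylene end and C6 as the carbon that holds the aryl group. The aryl group and C5 lie trans across C6-C4. One molecule goes in, one comes out, and the formula stays the same. That leaves the height of the barrier for this one step.

No structure was relaxed in a solvent: each number there rests on single points at the gas-phase geometries and is set against the gas phase; energies are electronic, at B3LYP-D3(BJ)/def2-SVP, the barrier counted from the minimum at the reactant end of the path; 0.5 kcal/mol or less counts as about the same. The calculation finds for this ring opening a barrier of 27.4 kcal/mol in the gas phase. For acetonitrile, the conductor-like model lowers the barrier by 0.1 kcal/mol; SMD raises it by 0.4 kcal/mol: both count as about the same as in the gas phase. For toluene, the conductor-like model lowers the barrier by 0.1 kcal/mol; SMD raises it by 0.5 kcal/mol: both count as about the same as in the gas phase. Acetonitrile and toluene leave the barrier about where the other does, 0.0 kcal/mol apart, both in the conductor-like model. By charge is meant the IAO charge. The labelled atoms are C6, which bears the aryl group, C4 and C5, the two carbons of the drawn double bond, and C7, the methylene carbon; the bonds that change at them are C6-C7, C6-C4, C5-C7 and C4-C5. Signs aside, the labelled atoms bear about as much charge at the transition state as at the reactant end of the path. In every 100 steps computed alike whose labelled atoms bear about as much charge, signs aside, at the transition state, acetonitrile in the conductor-like model lowers the barrier in 51, raises it in 16 and leaves it about the same in 33: this step belongs to the 33 with about the same barrier; in SMD acetonitrile leaves this step's barrier about the same.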